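Which bonds have to be made and broken in `[CH:3]#[N+:1][S-:8].C[N:2]=[CH2:5]>>C[N:2]1[CH:3]=[N:1][S:8][CH2:5]1`?

The step drawn here, read from left to right, is a 1,3-dipolar cycloaddition of a nitrile sulfide to an imine.

What is new on the product side? C3-N2 and S8-C5, two bonds that the left side lacks.

What is gone? C3-N1 is triple on the left and double in the product, and N2-C5 drops to a single bond. Each of these two pairs of atoms stays joined.

What are the two molecules? `[CH:3]#[N+:1][S-:8]` is the nitrile sulfide: C3 carries one hydrogen and is bound to N1, N1 carries the formal positive charge, and S8 carries the formal negative one. `[CH2:5]=[N:2]C` is the imine: N2 bears a methyl group, and C5 is a methylene end with two hydrogens.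

What does the product look like? `C[N:2]1[CH:3]=[N:1][S:8][CH2:5]1` is a neutral five-membered ring. Its atoms run N2, C3, N1, S8, C5 and back to N2.

The energies are electronic, in the gas phase; reaction energies are differences between the separate, relaxed molecules of the two sides; only the level of the energy changes: the geometries are those of B3LYP-D3(BJ)/def2-SVP. The reaction energy of this step is -46.5 kcal/mol at B3LYP-D3(BJ)/def2-SVP, -51.5 kcal/mol at ωB97M-V/def2-TZVP, a shift of -5.0 kcal/mol. In this class, with 69 steps counted, the median shift is -5.4 kcal/mol and eight of ten fall between -6.8 kcal/mol and -4.4 kcal/mol; among those counted, this step lies inside that span. For a further step of this class, take 5.4 kcal/mol off the value at B3LYP-D3(BJ)/def2-SVP, and the result estimates its reaction energy at ωB97M-V/def2-TZVP, with a margin of 1.4 kcal/mol, as far as that span reaches from the median; what the margin covers is the shift's spread among the counted steps, not the error of either level. For this step the rule yields -46.5 kcal/mol less 5.4 kcal/mol, that is -51.9 kcal/mol, against -51.5 kcal/mol at ωB97M-V/def2-TZVP, a gap of 0.4 kcal/mol, inside the margin.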